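`[BH3-:7][NH3+:8].c1coc(C[CH:6]=[O:3])c1`

H8-O3 and H7-C6 are the two bonds that form in this reaction, H8-N8 and B7-H7 are the two that break, and C6-O3 drops to a single bond. The atoms involved belong to two molecules, drawn with their labels as `[BH3-:7][NH3+:8]` and `c1coc(C[CH:6]=[O:3])c1`. One partner is ammonia borane, `[BH3-:7][NH3+:8]`. Its boron and nitrogen are joined directly, each carries three hydrogens, and the drawing puts a formal negative charge on B7 and a formal positive charge on N8. Of the three hydrogens on N8, H8 is the one that moves; of the three on B7, H7 is.

The other partner is an aldehyde, `[O:3]=[CH:6]Cc1ccco1`. Its carbonyl carbon C6 bears the carbonyl oxygen O3, one hydrogen and a methylene group. That methylene group links C6 to a furan ring. The ring has five ring atoms, four carbons and one oxygen, and the chain stands on a ring carbon next to the ring oxygen. The ring carries no other substituent.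

The product side also holds two molecules, both drawn without formal charges. The alcohol `[OH:3][CH2:6]Cc1ccco1` has a hydroxyl group, made up of O3 and the former H8, on C6. C6 now carries two hydrogens, one of them the former H7, and keeps the methylene group, so the product is a primary alcohol with a two-carbon chain between the furan ring and the hydroxyl group. The methylene group and the ring keep their connections as drawn. In the remaining product, `[BH2:7][NH2:8]`, B7 and N8 each carry two hydrogens. Both hydrogens gained by the aldehyde thus come from ammonia borane: the one on C6 from boron, the one on O3 from nitrogen.

As drawn, this reaction is a transfer of two hydrogens from an amine borane to a carbonyl group; a card of that class is counted over 43 such reactions that we have computed ourselves, each with a path that joins its two ends; all of them pair ammonia borane or an amine borane with an aliphatic aldehyde; the card was counted without this reaction, of which the same holds. The level is ωB97M-V/def2-TZVP//B3LYP-D3(BJ)/def2-SVP in the gas phase, the energies are electronic, and a barrier counts from the separated molecules. The card's barriers have a median of 2.9 kcal/mol, which is the card's estimate for this reaction; eight of ten lie between 0.8 kcal/mol and 5.4 kcal/mol. Tried on its own members, each left out in turn, the median of the others misses the calculated barrier by 1.8 kcal/mol on the mean; 65% of these estimates lie within two kcal/mol. Calculated, this reaction's barrier is 1.6 kcal/mol. That lies inside the span of the card's middle eight tenths. The estimate missed by 1.3 kcal/mol, too high; that is about as large as the card's mean error of 1.8 kcal/mol. At the saddle point, H8-O3: between 1.33 Å and 1.41 Å in eight of ten of the card's reactions, 1.38 Å in their median, which is the estimate, 1.39 Å in the calculation, 0.01 Å apart; H7-C6: between 1.36 Å and 1.42 Å in eight of ten of the card's reactions, 1.39 Å in their median, which is the estimate, 1.39 Å in the calculation, 0.00 Å apart; H8-N8: between 1.13 Å and 1.16 Å in eight of ten of the card's reactions, 1.14 Å in their median, which is the estimate, 1.14 Å in the calculation, 0.00 Å apart; B7-H7: between 1.35 Å and 1.38 Å in eight of ten of the card's reactions, 1.37 Å in their median, which is the estimate, 1.37 Å in the calculation, 0.00 Å apart. To within 0.03 Å the two forming bonds are equally long in the card's estimate and in the calculation alike. The saddle point is early, judged by how far the bond changes have come.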